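`COC(=O)[c:6]1[n:4][n:2][n:7](-c2ccc(OC)cc2)[n:8]1`

Which bonds of this five-membered ring are gone on the product side, and what does each molecule of the step consist of? The ring carbon C6 carries a methyl ester group through its carbonyl carbon, and the ring nitrogen N7 carries a para-methoxyphenyl group through an aryl carbon. The reaction as drawn is `COC(=O)[c:6]1[n:4][n:2][n:7](-c2ccc(OC)cc2)[n:8]1>>COC(=O)[C:6]#[N+:8][N-:7]c1ccc(OC)cc1.[N:4]#[N:2]`. The step drawn here, read from left to right, is a loss of dinitrogen from a 2-substituted tetrazole to a nitrile imine.

The one molecule on the left is a ring of one carbon and four nitrogens, in the ring order C6, N4, N2, N7, N8. N8 is the ring atom bonded to both C6 and N7, while N2 and N4 are adjacent and carry no substituent. Two molecules stand on the right. One is dinitrogen, made of N2 and N4 alone. The other is an open chain that runs from the ester group through C6, N8 and N7 to the aryl group.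

Two bonds break: C6-N4 and N7-N2. No pair of atoms that stood apart in the ring is bonded on the right. N2-N4, a ring bond on the left, is drawn as a triple bond in dinitrogen, and C6-N8, also a ring bond on the left, is drawn as a triple bond in the chain. C6 has two bonded neighbours on the right, the ester carbonyl carbon and N8. N7 also has two, the aryl carbon and N8. N8 bears a formal positive charge and N7 a formal negative charge, and the ring on the left is drawn with no formal charges.

Each reaction energy is taken between the separate, relaxed molecules of the two sides; the two levels differ in how the energy is computed, not in the structures: the geometries are those of B3LYP-D3(BJ)/def2-SVP; all energies are electronic energies in the gas phase. From M06-2X/def2-TZVP to ωB97M-V/def2-TZVP this step's reaction energy goes from 16.6 kcal/mol to 20.4 kcal/mol; the shift is +3.8 kcal/mol. In this class, with 274 steps counted, the same change of level shifts the reaction energy by +3.6 kcal/mol in the median, by +3.0 kcal/mol to +5.4 kcal/mol in eight of ten; this step is among those counted and lies inside that span. For a further step of this class, add 3.6 kcal/mol to its reaction energy at M06-2X/def2-TZVP to estimate the one at ωB97M-V/def2-TZVP, usually to within 1.8 kcal/mol (how far that span reaches from its median); that margin is on the change of level alone. On this step: 16.6 kcal/mol plus 3.6 kcal/mol gives 20.2 kcal/mol, where ωB97M-V/def2-TZVP gives 20.4 kcal/mol, a gap of 0.2 kcal/mol, inside the margin.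

How often such an estimate holds was counted on some computed cases of the class; for further cases it may hold less often.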